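A: Read the reactant `C=CN(N)C[CH2:3][CH:9](C)[NH2:4]` as drawn. C9 carries a methyl group, the hydrogen H9 and the amino nitrogen N4, and it is bonded to the methylene carbon C3. Beyond C3 comes one further methylene, then a nitrogen that bears an amino group and a vinyl group.

B: And the two products?

A: They are `C[C-:9]=[NH2+:4]` and `C=CN(N)C[CH3:3]`. C9-C3 breaks, C9-H9 breaks and C3-H9 forms. C9, H9 and C3 make a ring of three atoms at the saddle point. In the product C9 keeps only its methyl group and N4, drawn with a double bond and formal charges.

B: What would one expect from the structures alone?

A: The forecaster reasoned that the amino group on C9 should support the emerging divalent carbon. It reasoned that trading a carbon-carbon bond for a divalent carbon and a new bond to hydrogen should cost a great deal of energy. The three-centre arrangement was expected to add to the price. The forecaster argued that the back reaction should have a barrier of its own, so the forward barrier should stand above the reaction energy.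

B: And for the geometry?

A: The forecaster pictured a stretched carbon-carbon bond, since the fragments would have to turn toward each other. It expected the hydrogen to sit roughly in the middle between the two carbons. On that reasoning the carbon-carbon bond should have lost a greater share of its bond order than the bond from C9 to H9.

B: What does the saddle point look like, then?

A: The calculation gives lengths of 1.54 Å for C3-H9 and 1.19 Å for C9-H9 and 2.42 Å for C9-C3 at the transition state.

B: How does the position of the hydrogen compare with the forecast?

A: On the bond from C9 to the hydrogen: the forecast of 1.35 Å for C9-H9 is 0.16 Å longer than the calculated value. On the carbon-carbon separation: the forecast of 2.25 Å for C9-C3 is 0.17 Å shorter than the calculated value.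

B: Lengths are one measure. How far has each bond come in bond order?

A: A word on the terms: by bond order is meant the Wiberg bond order in the IAO basis, by charge the IAO charge, at B3LYP-D3(BJ)/def2-SVP on the data set's geometries. On the two breaking bonds the calculation says that the bond order of C9-H9 at the transition state, 0.67, is larger than that of C9-C3, 0.47. In shares of the change, C9-C3 stands at 52% of its change in bond order at the transition state, and C9-H9 stands at 28% of its change in bond order.

B: And the verdict on these two bonds?

A: On the two breaking bonds: the blind forecast that C9-C3 would be further along than C9-H9 at the transition state holds: C9-C3 is further along than C9-H9 at the transition state.

B: What of the new bond to C3?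

A: C3-H9 stands at 28% of its change in bond order at the transition state, and at the transition state, C9-C3 is further along than C3-H9.

B: Does N4 take part at the saddle point?

A: The calculation finds a bond order of 1.37 for C9-N4 at the transition state.

B: Where does the charge sit on the three ring atoms?

A: The calculation puts C3 with a charge of -0.42 e, H9 with a charge of 0.17 e and C9 with a charge of -0.08 e.

B: Which side does the saddle point look like overall?

A: On average, the three forming and breaking bonds have made 36% of their change in bond order on average, and this is an early transition state.

B: Now the energies. On what footing?

A: For everything that comes next, the level is B3LYP-D3/TZVP in the gas phase and the energies are given in electronic energy, unless something else is named; a barrier is counted from the reactant as the data set optimised it on its own. The saddle point and the energies, at B3LYP-D3/TZVP, come from the RGD1 data set, which assigned the saddle point to this reaction with a trained classifier and reports no path followed from it at a DFT level; ours, on the data set's geometries, are the bond orders and charges, at B3LYP-D3(BJ)/def2-SVP.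

B: How high is the barrier?

A: The calculation gives a 72.7 kcal/mol barrier in electronic energy at B3LYP-D3/TZVP in the gas phase (above the reactant as the data set optimised it on its own). On the height: the blind forecast of 82.0 kcal/mol for the barrier in electronic energy at B3LYP-D3/TZVP in the gas phase (above the reactant as the data set optimised it on its own) lies 9.3 kcal/mol over the calculated value.

B: How do the two sides compare?

A: The calculation gives a reaction energy in electronic energy at B3LYP-D3/TZVP in the gas phase (between the molecules of the two sides, each as the data set optimised it on its own) that comes to 47.8 kcal/mol.

B: And the way back, from the two products?

A: For that direction the calculation gives a reverse barrier of 24.9 kcal/mol in electronic energy at B3LYP-D3/TZVP in the gas phase (above the separate products, each as the data set optimised it on its own).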